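Picture what the forecaster thought on seeing `C[C@@H:9]1/[C:6](=N/O)[CH2:7][NH:3]1`: it thought of a four-membered ring that should come apart by cycloreversion. You can read the skeleton off the drawing yourself. The ring holds N3, C7, C6 and C9. C6 carries the oxime group and C9 carries a methyl group. On the product side stand `C[CH:9]=[C:6]=NO` and `[NH:3]=[CH2:7]`. So two ring bonds go: C7-C6 breaks, and C9-N3 breaks. The four reacting atoms form a ring of four atoms at the transition state.

How would the ring open? The forecaster reasoned that two breaking sigma bonds could not both overlap well with the two new pi systems. It therefore expected a transition state with diradical character and an uneven opening. Which bond would be ahead? The forecaster argued that a radical centre on C9 would be stabilised by the neighbouring oxime double bond and by the methyl group. It judged that a cleavage of C7-C6 would leave poorer centres on C6 and C7. The forecaster concluded that C9-N3 should be the more stretched of the two, and it guessed that C7-C6 would trail while already being clearly stretched. On the height, the forecaster held that the radical stabilisation should keep the barrier near the figure it thought typical of four-membered ring fragmentations. With both bonds pictured as partly stretched, the forecaster expected a saddle point midway along the path.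

Now to the calculation, geometry to begin with. Where do the two bonds start? The calculation gives a C7-C6 distance of 1.51 Å at the reactant end of the path and a C9-N3 distance of 1.49 Å. At the saddle point it gives C7-C6 at 2.74 Å and C9-N3 at 1.80 Å at the transition state.

You will want bond orders next, and a word on their meaning: the bond orders are of Wiberg's kind, in the IAO basis and the charges are IAO charges, at B3LYP-D3(BJ)/def2-SVP. The calculation finds a C7-C6 bond order of 0.05 at the transition state and a C9-N3 bond order of 0.56. How far along is each bond? C7-C6 has made 95% of its change in bond order, whereas C9-N3 has made 43% of its change in bond order. On the sequence, at the transition state, C9-N3 is less advanced than C7-C6. The two bonds that stay show, by the calculation, a C9-C6 bond order of 1.30 at the transition state and an N3-C7 bond order of 1.95. As a measure of the evenness, the calculation gives a synchronicity of 0.62 at the transition state.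

What happens to the charge on C6 while C7 departs? The calculation puts 0.13 e on C6 at the reactant end of the path and -0.25 e on C6 at the transition state.

Only now do you need an energy, and with it a convention: the level is ωB97M-V/def2-TZVP//B3LYP-D3(BJ)/def2-SVP in the gas phase and the energies are given in electronic energy, unless something else is named; a barrier is counted from the minimum at the reactant end of the path. How high is the climb? The calculation gives a barrier of 67.4 kcal/mol in electronic energy above the minimum at the reactant end of the path at ωB97M-V/def2-TZVP//B3LYP-D3(BJ)/def2-SVP in the gas phase. For the whole step it gives a reaction energy of 28.2 kcal/mol in electronic energy between the minima at the two ends of the path at ωB97M-V/def2-TZVP//B3LYP-D3(BJ)/def2-SVP in the gas phase.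

Go through the guesses one at a time. On the height: the blind forecast of 51.0 kcal/mol for the barrier in electronic energy above the minimum at the reactant end of the path at ωB97M-V/def2-TZVP//B3LYP-D3(BJ)/def2-SVP in the gas phase came out 16.4 kcal/mol too low. On the bond between the methylene carbon and the oxime carbon: the blind forecast of 2.20 Å for C7-C6 at the transition state came out 0.54 Å too short. On the bond between the methyl-bearing carbon and the ring nitrogen: the forecast of 2.30 Å for C9-N3 came out 0.50 Å too long. On the place of the saddle point along the path: the blind forecast that the transition state would be central does not hold: this is a late transition state.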